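What actually happens in this step, and how high is the barrier?

Let us take it slowly and begin with the drawing, because it already tells you a lot: `CO/[CH:2]=[CH:1]/[CH:4]=[CH:6]/COC/[CH:3]=[CH:7]/F>>CO[C@@H:2]1[CH:1]=[CH:4][C@@H:6]2COC[C@H:3]2[C@@H:7]1F`. The methoxy group sits on C2, and the fluorine sits on C7. C2 is doubly bonded to C1, C4 is doubly bonded to C6, and C3 is doubly bonded to C7. A tether of a methylene, an ether oxygen and a second methylene links C6 to C3. Compare the two sides and you can see that two bonds form, C2-C7 and C6-C3. C2-C1, C4-C6 and C7-C3 each drop to a single bond, and C1-C4 rises to a double bond. The right-hand structure holds a six-membered carbon ring fused to a five-membered ring that contains the ether oxygen.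

The step drawn here, read from left to right, is an intramolecular Diels-Alder reaction.

Now think as someone would who has only these structures. The forecaster reasoned that the methoxy group on C2 would concentrate the reactive orbital of the diene on C6. It reasoned that the fluorine would leave the accepting orbital of the dienophile mainly on C3, which is probably mistaken, since fluorine as a π donor tends to put more of that orbital on its own carbon, C7. The forecaster argued that the tether would hold C6 and C3 near each other. It concluded that C6-C3 should change before C2-C7. It expected one stage with no intermediate. The forecaster pictured a central transition state. It guessed a barrier value from two things: fluorine would activate the dienophile only weakly, and the tether would have to close a five-membered ring.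

Now we can walk along the path. The level is B3LYP-D3(BJ)/def2-SVP in the gas phase, the energies are given in electronic energy and a barrier is counted from the minimum at the reactant end of the path, unless something else is named. By bond order is meant the Wiberg bond order in the IAO basis.

Look at C2-C7 and C6-C3 here: 1% of the way along the stretch of the path in which the bonds change, the electronic energy at B3LYP-D3(BJ)/def2-SVP in the gas phase lies 12.4 kcal/mol above the minimum at the reactant end of the path; C2-C7 measures 2.70 Å (bond order 0.05), C6-C3 measures 2.56 Å (0.06).

Where does the transition state lie? 45% of the stretch of the path in which the bonds change lies before the transition state. The blind forecast that the transition state would be central does not hold: judged by how far the bond changes have come at the transition state, 37% on average (under 40% early, over 60% late), the transition state is early; the per cent of the stretch says where it lies on the way, which is another measure.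

How high is it? The calculation gives a barrier of 26.7 kcal/mol above the minimum at the reactant end of the path, in electronic energy at ωB97M-V/def2-TZVP//B3LYP-D3(BJ)/def2-SVP in the gas phase. Beside it stands a barrier of 22.6 kcal/mol above the minimum at the reactant end of the path, in electronic energy at B3LYP-D3(BJ)/def2-SVP in the gas phase. The blind forecast of 23.0 kcal/mol for the barrier in electronic energy above the minimum at the reactant end of the path at B3LYP-D3(BJ)/def2-SVP in the gas phase came out 0.4 kcal/mol too high, which counts as a hit.

Do C6-C3 and C2-C7 change together or one after the other? C6-C3 reaches half of its change at 52% of the stretch of the path in which the bonds change, and C2-C7 reaches half of its change at 55% of that stretch. The blind forecast that C6-C3 would change before C2-C7 along the path stays open: the calculation does not settle it.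

How many stages does the path have? The forecast that the path would run in one stage holds: the path runs in one stage.

Now read C2-C7 and C6-C3 once more: 96% of the way along the stretch of the path in which the bonds change, the electronic energy at B3LYP-D3(BJ)/def2-SVP in the gas phase lies 13.3 kcal/mol below the minimum at the reactant end of the path; C2-C7 measures 1.75 Å (bond order 0.86), C6-C3 measures 1.63 Å (0.91).

The point at 96% of that stretch is not the path's end: its energy stands 15.7 kcal/mol above the minimum at the product end of the path. The step carries a -29.0 kcal/mol reaction energy between the minima at the two ends of the path, in electronic energy at B3LYP-D3(BJ)/def2-SVP in the gas phase.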